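Start with the two molecules as drawn. In `C1CC1[N+:5](=[CH2:9])[O-:8]` the nitrogen N5 carries a cyclopropyl group, a formally negative oxygen O8 and a double bond to the unsubstituted methylene carbon C9; N5 itself is formally positive. In `C/[CH:3]=[CH:2]/C=O` the double bond C2-C3 has a methyl group on C3 and an aldehyde group on C2, on opposite sides of the alkene.

The product `C[C@H:3]1[O:8][N:5](C2CC2)[CH2:9][C@@H:2]1C=O` tells which atoms must meet. C9-C2 forms and O8-C3 forms, so the methylene end goes to the carbon that bears the aldehyde and the oxygen goes to the carbon that bears the methyl group. C9-N5 drops to a single bond and C2-C3 drops to a single bond. The cyclopropyl ring stays on N5, and methyl and aldehyde end up on neighbouring ring carbons of the product.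

At the saddle point the reacting atoms C9, N5, O8, C3 and C2 form a ring of five atoms, and the approach is exo with the unsaturated aldehyde s-trans. The saddle point and the minima on both sides were optimised at B3LYP-D3(BJ)/def2-SVP in the gas phase; the other levels are energy evaluations on those same structures.

For somebody who only wants to quote a barrier, the questions are plain. How high is the climb from the two free molecules? How many kilocalories does the answer change when another level is asked? A word on bookkeeping comes before any figure: barriers are counted from the separated molecules; unless something else is named they are given in electronic energy, in the gas phase, at B3LYP-D3(BJ)/def2-SVP.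

The shifts are told ahead of the barriers, starting with the level that shares its name in part with that of the geometry. For this saddle point, set against B3LYP-D3(BJ)/def2-SVP, B3LYP/6-31G(d)//B3LYP-D3(BJ)/def2-SVP raises the barrier, counted from the separated molecules, by 8.1 kcal/mol, both in electronic energy in the gas phase. The remaining level is treated the same way: set against B3LYP-D3(BJ)/def2-SVP, ωB97X-D/6-311+G(d,p)//B3LYP-D3(BJ)/def2-SVP raises the barrier, counted from the separated molecules, by 3.7 kcal/mol, both in electronic energy in the gas phase.

Now the barriers themselves, in that order of levels: keeping the structures of the saddle point and of the minima on both sides as B3LYP-D3(BJ)/def2-SVP gave them, the barrier in electronic energy above the separated molecules in the gas phase is 8.8 kcal/mol at B3LYP-D3(BJ)/def2-SVP, 16.9 kcal/mol at B3LYP/6-31G(d) and 12.6 kcal/mol at ωB97X-D/6-311+G(d,p).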